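`C[C:5](C)=[S+:8][O-:4].C[C:9]#[C:2]c1ccccc1`

I look at the groups first. C5 carries two methyl groups and is double-bonded to S8, and S8 carries O4. C9 carries a methyl group, C2 carries a phenyl group, and a triple bond joins C9 and C2. I write the step out: `C[C:5](C)=[S+:8][O-:4].C[C:9]#[C:2]c1ccccc1>>C[C:5]1(C)[S:8][O:4][C:2](c2ccccc2)=[C:9]1C`. As drawn, from left to right, this step is a 1,3-dipolar cycloaddition of a sulfine (a thiocarbonyl oxide) to an alkyne.

Two bonds form, C5-C9 and O4-C2. C5-S8 drops to a single bond. C9-C2 goes from a triple to a double bond. The product is a ring of five atoms.

How high should the climb be? The forecaster reasoned that the alkyne carried only a methyl and a phenyl group. It expected only a fair frontier-orbital match with the sulfine. The two methyl groups on C5 should raise the cost of reaching bonding distance to C9. The phenyl group on C2 should have to rotate somewhat as O4 approached. The forecaster thought a polarizable sulfine would help, and it reasoned that the phenyl group would stabilize charge developing at C2. The forecaster judged these effects against each other and guessed a figure for the barrier.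

And the end of the step? The forecaster reasoned that trading a triple bond for a double bond and two new bonds should pay well. It thought the weak ring bond between sulfur and oxygen would take some of that back. It expected the step to run clearly downhill and guessed a figure for that too.

Now I commit to numbers. The level is ωB97M-V/def2-TZVP//B3LYP-D3(BJ)/def2-SVP in the gas phase and the energies are given in electronic energy, unless something else is named; a barrier is counted from the separated molecules. I start from a barrier in electronic energy above the separated molecules at ωB97M-V/def2-TZVP//B3LYP-D3(BJ)/def2-SVP in the gas phase that comes to 26.7 kcal/mol. On the height of the climb, the blind forecast of 24.0 kcal/mol for the barrier in electronic energy above the separated molecules at ωB97M-V/def2-TZVP//B3LYP-D3(BJ)/def2-SVP in the gas phase lies 2.7 kcal/mol under the calculated value.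

I add the vibrations step by step. Zero-point energy comes in with a barrier in electronic energy with zero-point energy above the separated molecules at ωB97M-V/def2-TZVP//B3LYP-D3(BJ)/def2-SVP in the gas phase that comes to 27.7 kcal/mol. For enthalpy I write down a barrier in enthalpy above the separated molecules at ωB97M-V/def2-TZVP//B3LYP-D3(BJ)/def2-SVP in the gas phase that comes to 27.1 kcal/mol. Free energy brings a barrier in free energy (harmonic, 1 atm) above the separated molecules at ωB97M-V/def2-TZVP//B3LYP-D3(BJ)/def2-SVP in the gas phase that comes to 41.1 kcal/mol. The low modes come next, with a barrier in free energy (low modes after Grimme, 1 atm) above the separated molecules at ωB97M-V/def2-TZVP//B3LYP-D3(BJ)/def2-SVP in the gas phase that comes to 41.8 kcal/mol.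

The standard state of a free energy names the condition at which each species is counted; for dissolved molecules that is a fixed molar concentration rather than a fixed gas pressure. Switching the harmonic count over, I have a barrier in free energy (harmonic, 1 M) above the separated molecules at ωB97M-V/def2-TZVP//B3LYP-D3(BJ)/def2-SVP in the gas phase that comes to 39.2 kcal/mol. The Grimme count then stands at a barrier in free energy (low modes after Grimme, 1 M) above the separated molecules at ωB97M-V/def2-TZVP//B3LYP-D3(BJ)/def2-SVP in the gas phase that comes to 40.0 kcal/mol.

Now the starting point. I read a barrier in electronic energy above the complex of the two partners at ωB97M-V/def2-TZVP//B3LYP-D3(BJ)/def2-SVP in the gas phase that comes to 32.9 kcal/mol. In free energy the same start gives a barrier in free energy (low modes after Grimme, 1 atm) above the complex of the two partners at ωB97M-V/def2-TZVP//B3LYP-D3(BJ)/def2-SVP in the gas phase that comes to 34.6 kcal/mol. I keep both zeros in view. Counted from the complex of the two partners the barrier in electronic energy at B3LYP-D3(BJ)/def2-SVP in the gas phase is 9.5 kcal/mol higher than counted from the separated molecules. One caution: in a basis of this size each partner borrows the other's basis functions once the two are close, which lowers the complex and the transition state by a few kcal/mol against the separated molecules (basis-set superposition).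

Last, I go to where the step leads. The path shows a reaction energy in electronic energy between the minima at the two ends of the path at B3LYP-D3(BJ)/def2-SVP in the gas phase that comes to -44.9 kcal/mol. The single points give a reaction energy in electronic energy between the minima at the two ends of the path at ωB97M-V/def2-TZVP//B3LYP-D3(BJ)/def2-SVP in the gas phase that comes to -38.8 kcal/mol. The separate molecules have a reaction energy in electronic energy between the separate, relaxed molecules of the two sides at ωB97M-V/def2-TZVP//B3LYP-D3(BJ)/def2-SVP in the gas phase that comes to -44.9 kcal/mol. The blind forecast of -30.0 kcal/mol for the reaction energy in electronic energy between the separate, relaxed molecules of the two sides at ωB97M-V/def2-TZVP//B3LYP-D3(BJ)/def2-SVP in the gas phase lies 14.9 kcal/mol over the calculated value.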